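I start with what the forecaster could see. It saw the structures, the bonds that change, the level and what was asked. It saw no number of the calculation. The step as drawn is this: `C[C@@H]1Cc2[nH]cnc2[C@@H](c2ccccc2O)[N@@H+:6]1[C@@:11](Oc1ccccc1)(OC(C)(C)C)[O-:7].c1[nH:3][c:4](ccc1)=[O:5]>>c1cc(O)c([C@H]2[N:6]([C@@H](Cc3c2nc[nH]3)C)[C@:11]([OH:7])(OC(C)(C)C)Oc2ccccc2)cc1.[OH:5][c:4]1cccc[n:3]1`. What happens here is a proton relay through 2-pyridone that turns a zwitterionic tetrahedral adduct into the neutral form.

I read the left side. N6 carries H6 and a positive charge. O7 sits on C11 and carries a negative charge. C11 also bears a phenoxy group and a tert-butoxy group. In the pyridone N3 carries H3 and C4 carries O5. I read the right side. O7 carries the former H3 and O5 carries the former H6. So two bonds form, O7-H3 and H6-O5. Two break, N6-H6 and N3-H3.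

I retell the forecaster's reasoning now. The forecaster pictured the pyridone as a bridge between N6 and O7. It assumed that two short contacts would hold the reactants together. It reasoned that the separated charges were poorly stabilised. It concluded that neutralising them should release a lot of energy. The forecaster expected the heavy atoms to need little reorganisation. It expected the groups on C11 to cost little in alignment. It guessed that the barrier would be low.

Then the two bonds that form. The forecaster judged O7 to be the strongest base present. It thought the N3-H3 bond fairly acidic. It expected O7-H3 to be nearly formed at the transition state. It expected that bond to be slightly stretched beyond a normal hydroxyl length. The forecaster judged the ammonium a strong acid and O5 only a moderate base. It reasoned that O5 would accept H6 as charge built on the pyridone. It expected H6-O5 to be a short contact that was only partly formed.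

Now I turn to the numbers. The source of both energies and geometries is the neural network potential OrbMol v2. Gas-phase electronic energy is meant, counted from the minimum at the start of the path, unless noted; at the reactant end the molecules form one complex.

The height of the step comes before anything else. The computation shows a barrier that comes to 8.0 kcal/mol. The blind forecast of 3.0 kcal/mol for the barrier turned out 5.0 kcal/mol too low. The balance of the step is next, and here I find a reaction energy that comes to 2.9 kcal/mol between the two end minima, with the products together as one complex. At this level the step is uphill between those minima, so the forecaster's guess of a large release of energy did not hold. The path was traced from one initial conformer.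

Now the geometry. One picture has H6 on N6 and H3 on N3, with an N6-H6 distance of 1.04 Å at the path's start and an N3-H3 distance of 1.04 Å in the path's first minimum. The other picture has H3 on O7 and H6 on O5, with an O7-H3 distance of 1.00 Å in the path's last minimum and an H6-O5 distance of 1.00 Å in the path's last minimum.

Between those two pictures lies the saddle point. I take the bonds that break. N6-H6 in the transition state, 1.19 Å, is shorter than N3-H3, 1.53 Å. GFN2-xTB supplied the bond orders, of Wiberg's kind. Those two bonds carry an N6-H6 bond order of 0.55 at the transition state and an N3-H3 bond order of 0.19. The bonds that form carry an O7-H3 bond order of 0.66 and an H6-O5 bond order of 0.33. I check three bonds between heavy atoms too: a C11-O7 bond order of 1.08, an N6-C11 bond order of 0.85 and an O5-C4 bond order of 1.32.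

Two lengths remain. The new bond at O7 comes in with O7-H3 at 1.06 Å in the transition structure. The guess of 1.10 Å for O7-H3 came out 0.04 Å too long. At O5 I find H6-O5 measuring 1.32 Å in the transition state. The forecast of 1.35 Å for H6-O5 lay 0.03 Å too long. The potential was trained to match ωB97M-V in def2-TZVPD. To match DFT on like steps, the energy of the saddle point was lowered by three tenths of a kcal/mol.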